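Read the groups off the drawing, and start from the reaction itself: `CCO[C:8]1=[C:4](Cl)[C:1](=[O:10])[C:5](=[O:6])[O:2]1>>CCO[C:8]([C:4](Cl)=[C:1]=[O:10])=[O:2].[C-:5]#[O+:6]`. The step drawn here, read from left to right, is a loss of carbon monoxide from a furan-2,3-dione to an alpha-oxoketene. What stands on the left? One molecule, `CCO[C:8]1=[C:4](Cl)[C:1](=[O:10])[C:5](=[O:6])[O:2]1`, with a ring of five atoms: O2, C8, C4, C1 and C5. C5 is a carbonyl carbon: it carries O6 and is bonded to the ring oxygen O2 and to C1. C1 is a ketone carbon, carrying O10. C4 bears the chlorine, C8 bears the ethoxy group, and these two carbons share the ring's double bond. What stands on the right? Two molecules: the alpha-oxoketene `CCO[C:8](=[O:2])[C:4](Cl)=[C:1]=[O:10]` and carbon monoxide `[C-:5]#[O+:6]`, which holds C5 and O6. Which bonds are gone? O2-C5 breaks and C5-C1 breaks, and the ring is open. Which bonds are new? Between atoms that were unbonded on the left, none: every bond on the right joins two atoms already bonded there. What changes is how the bonds are drawn. O2-C8 rises to a double bond, giving the ester group at C8. C4-C8 drops to a single bond. C1-C4 rises to a double bond. C5-O6, double on the left, is drawn triple on the right. Each reaction energy is taken between the separate, relaxed molecules of the two sides; electronic energies in the gas phase are used throughout; the geometries come from B3LYP-D3(BJ)/def2-SVP and stay the same at both levels. At B3LYP/def2-SVP this step's reaction energy is 10.3 kcal/mol; at B3LYP-D3(BJ)/def2-SVP it is 13.4 kcal/mol; the shift is +3.1 kcal/mol. In this class, with 350 steps counted, shifts run from +2.6 kcal/mol to +3.2 kcal/mol in eight cases of ten, with a median of +3.0 kcal/mol; this step is among those counted and lies inside that span. As to a further step of the class, add 3.0 kcal/mol to its reaction energy at B3LYP/def2-SVP to estimate the one at B3LYP-D3(BJ)/def2-SVP; the margin is 0.4 kcal/mol, that span's farthest reach from its median; such a margin covers the move from one level to the other and says nothing of the error left at the second. For this step the rule yields 10.3 kcal/mol plus 3.0 kcal/mol, that is 13.3 kcal/mol, where B3LYP-D3(BJ)/def2-SVP gives 13.4 kcal/mol, a gap of 0.1 kcal/mol, inside the margin.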